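On seeing `C=[C:2](/[N:9]=[CH:1]\[CH3:5])[CH:3]=O` beside `C=[C:2]=[N:9][CH:1]=[CH2:5]` and `O=[CH2:3]`, the forecaster pictured a ring of six reacting atoms in which a hydrogen of the methyl group would be handed to the formyl carbon. The forecaster reasoned that the carbon-carbon bond to be given up joins two unsaturated carbons and should be strengthened by conjugation in the reactant. It reasoned further that the hydrogen would be delivered to the carbon of the departing formyl group, not to its oxygen. The forecaster thought the cumulated product energy-rich and expected the conjugation among the aldehyde, the alkene and the imine to be given up. The forecaster argued that the framework around the nitrogen should have to bend toward the shape of the cumulene while the ring would have to stay closed for the hydrogen transfer. From these costs a high barrier was expected. The forecaster concluded that a step demanding so much energy should have a late transition state. The breaking carbon-carbon bond was therefore expected to be substantially stretched. The forecaster assumed that a hydrogen in such a ring would stay shared between its two partners, but that in a late transition state it should lie closer to the carbon that receives it. The new bond to hydrogen was expected to be clearly longer than a finished one.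

What can be read off the drawings with no calculation at all? C3-H5 forms; C5-H5 breaks and C2-C3 breaks. The atoms H5, C5, C1, N9, C2 and C3 make up the ring of six. Everything else has to be asked of the calculation, and before any number counts one has to know what kind of number it is.

Bond orders (Wiberg, IAO basis) and IAO charges are ours, at B3LYP-D3(BJ)/def2-SVP on the geometries of the RGD1 data set. The saddle point and the energies are that set's own: electronic energies at B3LYP-D3/TZVP in the gas phase, each side as the set optimised it, each molecule on its own. The set assigned the saddle point to this reaction with a trained classifier, and it reports no path followed from it at a DFT level.

Where does the hydrogen sit between its two carbons? The optimised saddle point has a C3-H5 distance of 1.31 Å at the transition state. On that distance: the forecast of 1.35 Å for C3-H5 was 0.04 Å too long, which counts as a hit. Its other partner has to be known as well, and the geometry shows a C5-H5 distance of 1.46 Å.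

How far apart are the two carbons that separate? Here the structure has a C2-C3 distance of 2.11 Å. The forecast of 2.15 Å for C2-C3 was 0.04 Å too long, which counts as a hit.

Lengths alone leave open how much bonding remains, and that is a question for the bond orders. For the hydrogen the analysis finds a bond order of 0.52 for C3-H5 and a bond order of 0.37 for C5-H5. For the two breaking bonds, the bond order of C5-H5 at the transition state, 0.37, and that of C2-C3, 0.34, are about the same. The three bonds of the ring that only change their order also have to be asked about. The calculation assigns them a bond order of 1.40 for C5-C1 at the transition state, a bond order of 1.41 for C1-N9 and a bond order of 1.56 for C2-N9.

What share of its whole change between reactant and products does each value stand for? Bond by bond: C3-H5 stands at 57% of its change in bond order, and C5-H5 stands at 60% of its change in bond order. For the hydrogen's two bonds, at the transition state, C5-H5 and C3-H5 are about equally far along. For the carbon-carbon bond, C2-C3 stands at 66% of its change in bond order at the transition state. On average the three forming and breaking bonds stand at 61% of their change in bond order. As to the position of the saddle point, the blind forecast that the transition state would be late holds: the saddle point is late.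

The energies remain. What do the two products cost? The data set's energies come to a reaction energy of 38.2 kcal/mol. For the back reaction there is a reverse barrier above the separate products that comes to 34.4 kcal/mol. How high is the climb in the forward direction? It comes out as a 72.7 kcal/mol barrier above the reactant. Against this figure, the blind forecast of 85.0 kcal/mol for the barrier was 12.3 kcal/mol too high.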